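The bonds to be made and broken can be read from `CC(C)(C)[C@@H:7]1[CH2:1][C:9](=O)[O:4]1>>CC(C)(C)[CH:7]=[O:4].O=[C:9]=[CH2:1]`. The reactant, `CC(C)(C)[C@@H]1CC(=O)O1`, holds a four-membered ring of three carbon atoms and one oxygen atom, and this ring is a lactone. The products are two separate molecules: the aldehyde `CC(C)(C)C=O` and ketene, `C=C=O`. The step drawn here, read from left to right, is a [2+2] cycloreversion of a beta-lactone to a ketene and a carbonyl compound.

Going round the ring of the labelled reactant, `CC(C)(C)[C@@H:7]1[CH2:1][C:9](=O)[O:4]1`, C7 is bonded to C1, C1 to C9, C9 to O4, and O4 back to C7. Two of these four ring bonds break: C1-C7 and O4-C9. These two share no atom and stand opposite each other in the ring. The other two ring bonds remain: C1-C9 rises to a double bond, and C7-O4 rises to a double bond. No bond forms between atoms that are unconnected in the reactant. The labelled products show where each atom goes: `CC(C)(C)[CH:7]=[O:4]` holds C7 and O4, and `O=[C:9]=[CH2:1]` holds C1 and C9.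

The four reacting atoms bear different groups. C7 carries the tert-butyl group and one hydrogen, and as drawn it is a stereocentre with four different groups: tert-butyl, hydrogen, C1 and O4. In the aldehyde, C7 is the carbonyl carbon, still bearing the tert-butyl group and its hydrogen, and it is a stereocentre no longer. C1 is a methylene group with two hydrogens and no other substituent, and it ends as the methylene end of ketene. C9 is the carbonyl carbon of the lactone. Its exocyclic oxygen stays on it, and in ketene C9 is the central atom, with that oxygen at the terminus. O4 is the ring oxygen, bears no substituent, and ends as the oxygen of the aldehyde. The tert-butyl group is the one substituent on the ring, and it stands on C7, the ring atom bonded to both C1 and O4.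

Counted from the minimum at the reactant end of the path, the energies are electronic, at B3LYP-D3(BJ)/def2-SVP in the gas phase; how far a bond has come is measured by the share made of its change in Wiberg bond order from end to end of the path. The step has a barrier of 52.4 kcal/mol and a reaction energy of +25.1 kcal/mol. The saddle point has C1-C7 at 2.31 Å (bond order 0.35) and O4-C9 at 1.70 Å (bond order 0.51). On the mean the two breaking bonds have come 59% of their way at the saddle point; the 143 steps of its class computed alike show a median of 62%, eight of ten between 55% and 68%: this step lies inside that span. These steps split at their median reaction energy, +25.4 kcal/mol: the less uphill half has its saddle points at a median of 57%, the other half at 65%: in this class the bonds have come less far at the saddle points of the less uphill steps; this step is of the less uphill half. Its class beside two others computed alike, in the order of their median reaction energies; each gives that median and the median of how far the bonds have come at the saddle points: 57 steps of the kind a 1,3-dipolar cycloaddition of an azomethine imine to an alkyne: -58.7 kcal/mol, 24%; 66 steps of the kind a transfer of two hydrogens from formic acid to a carbonyl group, drawn as one step: -17.7 kcal/mol, 42%; this step's own class, 143 steps: +25.4 kcal/mol, 62%. Within 7 points of the median of this step's class: there lie eight of ten or more of its steps, and so much a next step of the class has to allow for; less far the less uphill that next step is.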